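Let us put on the board what the two paths share. There is one reactant, `C1CC1/[CH:2]=[CH:7]\[O:6][CH2:4][CH:9]=[CH2:3]`, and one product, `C1CC1[C@@H:2]([CH2:3][CH:9]=[CH2:4])[CH:7]=[O:6]`, and the whole change reads `C1CC1/[CH:2]=[CH:7]\[O:6][CH2:4][CH:9]=[CH2:3]>>C1CC1[C@@H:2]([CH2:3][CH:9]=[CH2:4])[CH:7]=[O:6]`. Walk along the chain of the reactant. The three-membered ring hangs on C2, C2 is double-bonded to C7, C7 carries O6, O6 is joined to C4, C4 is joined to C9, and C9 is double-bonded to C3. In the product, C2 is bonded to C3, and the three-membered ring is still in place on C2. One bond forms and one breaks: C2-C3 is the new bond, and O6-C4 is lost. Around them the drawing shifts as well. C7-O6 rises to a double bond, and so does C4-C9. C2-C7 drops to a single bond, and so does C9-C3.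

Those are the same bonds on either path, and the same six reacting atoms form a ring at the transition state. What we have to tell the paths apart is a name, the shape of that ring: boat on one path, chair on the other.

To follow each path we need one measure of bond change, and here the bond orders are of Wiberg's kind, in the IAO basis, at B3LYP-D3(BJ)/def2-SVP. Now we can write our questions on the board. How long are C2-C3 and O6-C4 at each transition state? How far have the two bonds come, and which of them has come further? How high is each barrier? And once both barriers stand, what do the two transition states have that tells them apart?

We take the boat path and go straight to its saddle point. The optimised structure has C2-C3 at 2.52 Å and O6-C4 at 2.06 Å at the boat transition state. How far along is that? On average the two forming and breaking bonds stand at 45% of their change in bond order. Now we compare the two bonds within this one structure: at the boat transition state, C2-C3 is less advanced than O6-C4.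

The chair path gets the same three questions, in the same sequence. Its optimised saddle point has C2-C3 at 2.42 Å and O6-C4 at 1.96 Å at the chair transition state. As for the progress, on average the two forming and breaking bonds stand at 43% of their change in bond order. Again we look at the two bonds within the structure: at the chair transition state, O6-C4 is further along than C2-C3.

Now the heights, and the convention comes on the board with them. Energies are given in electronic energy at ωB97M-V/def2-TZVP//B3LYP-D3(BJ)/def2-SVP in the gas phase, unless something else is named, and a barrier is counted from the reactant at its lowest located minimum. We read the two barriers off together: going from the boat path to the chair path lowers the barrier in electronic energy above the reactant at its lowest located minimum at ωB97M-V/def2-TZVP//B3LYP-D3(BJ)/def2-SVP in the gas phase by 5.1 kcal/mol, from 36.7 kcal/mol to 31.6 kcal/mol. That brings us to the verdict on the pair: the chair path is favoured over the boat path, of the paths computed.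

What tells the two saddle points apart? We lay them next to each other and begin with the new carbon-carbon bond: C2-C3 at the boat transition state, 2.52 Å, is longer than that bond at the chair transition state, 2.42 Å. The breaking carbon-oxygen bond comes next: O6-C4 at the boat transition state, 2.06 Å, is longer than that bond at the chair transition state, 1.96 Å. Is the mean progress any different? In the calculation, the mean share of their change in bond order that the two forming and breaking bonds have made at the boat transition state, 45%, and that at the chair transition state, 43%, are about the same. How evenly do the two bonds move on each path? Here the synchronicity at the boat transition state, 0.59, is smaller than that at the chair transition state, 0.67. And where along the path does each saddle point stand? The answer is that the transition state is central in both paths.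

We still have the two ends of the reaction to look at, on each path. For those, the reaction energy in electronic energy between the separate, relaxed molecules of the two sides at ωB97M-V/def2-TZVP//B3LYP-D3(BJ)/def2-SVP in the gas phase on the boat path, -17.0 kcal/mol, and that on the chair path, -16.7 kcal/mol, are about the same. The heights also come in a second pair, from the method behind the geometries: the barrier in electronic energy above the reactant at its lowest located minimum at B3LYP-D3(BJ)/def2-SVP in the gas phase on the boat path, 29.8 kcal/mol, is higher than that on the chair path, 26.0 kcal/mol.

One question remains on the board. Does the O6-C4 distance at the transition state go along with the barrier here?

In this pair the lower barrier in electronic energy above the reactant at its lowest located minimum at ωB97M-V/def2-TZVP//B3LYP-D3(BJ)/def2-SVP in the gas phase goes with the shorter O6-C4 distance at the transition state.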